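In `COC(=O)[C:1](C#N)=[N+:8]=[N-:7].C[C:5]#[CH:9]>>COC(=O)[C@@:1]1(C#N)[N:8]=[N:7][C:5](C)=[CH:9]1`, the carbon C1 of the diazo compound `COC(=O)[C:1](C#N)=[N+:8]=[N-:7]` carries a methyl ester group and a cyano group, and it is bonded to N8, which bears the formal positive charge; the terminal nitrogen N7 bears the formal negative charge. The other reactant, `[CH:9]#[C:5]C`, is propyne: its triple bond joins C5, which carries a methyl group, to C9, which carries a hydrogen atom. The step drawn here, read from left to right, is a 1,3-dipolar cycloaddition of a diazo compound to an alkyne. The product `COC(=O)[C@:1]1(C#N)[CH:9]=[C:5](C)[N:7]=[N:8]1` is a single molecule with no formal charges and a five-membered ring made of C1, N8, N7, C5 and C9. Two bonds form: C1-C9 joins the diazo carbon to the hydrogen-bearing end of the alkyne, and N7-C5 joins the terminal nitrogen to the methyl-bearing end. No bond breaks as drawn. C1-N8 drops to a single bond, and C9-C5 drops to a double bond. C1 ends with four single bonds, to the ester carbon, the cyano carbon, N8 and C9, and the product is drawn with a defined configuration at this centre. The comparison is of electronic energies in the gas phase; the geometries come from B3LYP-D3(BJ)/def2-SVP and stay the same at both levels; a reaction energy is the difference between the separate, relaxed molecules of the two sides. This step's reaction energy is -33.3 kcal/mol at B3LYP/def2-SVP and -39.6 kcal/mol at B3LYP-D3(BJ)/def2-SVP; the shift is -6.3 kcal/mol. Among the 479 steps counted for this class, shifts run from -9.5 kcal/mol to -5.5 kcal/mol in eight cases of ten, with a median of -7.3 kcal/mol; among those counted, this step lies inside that span. On a further step of the class, the class's rule gives that step's reaction energy at B3LYP-D3(BJ)/def2-SVP as the one at B3LYP/def2-SVP less 7.3 kcal/mol, give or take 2.2 kcal/mol (how far that span reaches from its median); that margin is on the change of level alone. On this step: -33.3 kcal/mol less 7.3 kcal/mol gives -40.6 kcal/mol, against -39.6 kcal/mol at B3LYP-D3(BJ)/def2-SVP; the two values lie 1.0 kcal/mol apart, inside the margin.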